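The two dienes differ at one atom. In `[CH2:6]=[CH:1]/[CH:8]=[CH:5]/COC` the terminal carbon C5 carries a methoxymethyl group, and in `[CH2:6]=[CH:1]/[CH:8]=[CH:5]/C` it carries a methyl group; the other terminus, C6, is a methylene end in both. The dienophile `[CH2:7]=[C:2](Br)C=O` bears a bromine and a formyl group on C2, and C7 is its methylene end. Two bonds form, C6-C2 and C5-C7, and a six-membered ring closes. C1-C8 rises to a double bond, and C6-C1, C8-C5 and C2-C7 drop to single bonds. The varied group stands on C5, an atom that gains a bond.

From the structures alone, the forecaster reasoned that a methyl group should release electrons slightly into the diene. The forecaster argued that the oxygen of the methoxymethyl group would withdraw slightly at C5 and trim the donor strength of the diene. It reasoned that this oxygen could also pick up weak electrostatic contacts with the hydrogens on C7. The forecaster judged that these two effects would pull in opposite directions. The forecaster expected the two barriers to come out about the same and the methoxymethyl barrier to be marginally higher if anything.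

Energies are given in electronic energy at ωB97M-V/def2-TZVP//B3LYP-D3(BJ)/def2-SVP in the gas phase, unless something else is named, and a barrier is counted from the separated molecules. The blind forecast that the two barriers would come out about the same does not hold: the barrier in electronic energy above the separated molecules at ωB97M-V/def2-TZVP//B3LYP-D3(BJ)/def2-SVP in the gas phase for the methoxymethyl member, 14.7 kcal/mol, is lower than that for the methyl member, 15.8 kcal/mol. On the size of the gap, the blind forecast of 0.4 kcal/mol for the gap between the two barriers in electronic energy above the separated molecules at ωB97M-V/def2-TZVP//B3LYP-D3(BJ)/def2-SVP in the gas phase came out 0.7 kcal/mol too small. With methoxymethyl in place of methyl on C5, the barrier in electronic energy above the separated molecules at ωB97M-V/def2-TZVP//B3LYP-D3(BJ)/def2-SVP in the gas phase of the methoxymethyl member lies 1.1 kcal/mol below that of the methyl member.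

The next bond to ask about is C5-C7, at the carbon that bears the group, and then C6-C2. The bond orders are of Wiberg's kind, in the IAO basis, at B3LYP-D3(BJ)/def2-SVP. In the calculation, C6-C2 at the transition state of the methoxymethyl member, 2.57 Å, is longer than C5-C7, 2.04 Å, and C5-C7 is further along than C6-C2 at the transition state of the methoxymethyl member. Turning to the methyl member, C6-C2 at the transition state of the methyl member, 2.54 Å, is longer than C5-C7, 2.05 Å, and at the transition state of the methyl member, C5-C7 is further along than C6-C2. Set side by side, the two members are about the same in the C5-C7 distance, the share of its change in bond order that C6-C2 has made and the share of its change in bond order that C5-C7 has made, all at the transition state. As for the position on the path, the transition state is early in both members. At the end of the step, the reaction energy in electronic energy between the separate, relaxed molecules of the two sides at ωB97M-V/def2-TZVP//B3LYP-D3(BJ)/def2-SVP in the gas phase for the methoxymethyl member, -49.2 kcal/mol, is lower than that for the methyl member, -47.6 kcal/mol. Finally, the barrier in electronic energy above the separated molecules at B3LYP-D3(BJ)/def2-SVP in the gas phase for the methyl member, 8.9 kcal/mol, is higher than that for the methoxymethyl member, 7.2 kcal/mol.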